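In `C[CH:1]=[N+:4]=[N-:2].CC[C:7](C)=[S:3]>>CC[C@@:7]1(C)[N:2]=[N:4][C@H:1](C)[S:3]1`, the bonds to be made are C1-S3 and N2-C7, while C1-N4 and S3-C7 each drop to a single bond, with both atom pairs still joined. As drawn, from left to right, this step is a 1,3-dipolar cycloaddition of a diazo compound to a thiocarbonyl group. The diazo compound `C[CH:1]=[N+:4]=[N-:2]` has a methyl group and a hydrogen on C1, which is bonded to N4, the nitrogen with the formal positive charge; the terminal N2 has the formal negative charge. The thiocarbonyl compound `CC[C:7](C)=[S:3]` has a methyl and an ethyl group on C7, which is double-bonded to S3. The product `CC[C@@:7]1(C)[N:2]=[N:4][C@H:1](C)[S:3]1` is a single molecule with a five-membered ring, running C1, S3, C7, N2, N4, and every atom in it is formally neutral. In the product, C7 bears a methyl group, an ethyl group, S3 and N2, and C1 bears a methyl group, a hydrogen, N4 and S3; both are stereocentres, each drawn with a defined configuration. Each reaction energy is taken between the separate, relaxed molecules of the two sides; all energies are electronic energies in the gas phase; the geometries come from B3LYP-D3(BJ)/def2-SVP and stay the same at both levels. From M06-2X/def2-TZVP to ωB97M-V/def2-TZVP this step's reaction energy goes from -36.1 kcal/mol to -39.2 kcal/mol; that is a shift of -3.1 kcal/mol. Over 71 counted steps of this class, shifts run from -4.0 kcal/mol to -2.6 kcal/mol in eight cases of ten, with a median of -3.3 kcal/mol; among those counted, this step lies inside that span. For a further step of this class, the class's rule gives that step's reaction energy at ωB97M-V/def2-TZVP as the one at M06-2X/def2-TZVP less 3.3 kcal/mol, give or take 0.7 kcal/mol, that span's farthest reach from its median; that margin is on the change of level alone. On this step: -36.1 kcal/mol less 3.3 kcal/mol gives -39.4 kcal/mol; at ωB97M-V/def2-TZVP the calculation gives -39.2 kcal/mol, a gap of 0.2 kcal/mol, inside the margin.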